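Student: What does the saddle point of this ring closure look like, and how high does it sit?

Tutor: Let us begin where the forecaster began, with nothing but the drawn structures. The forecaster thought of a three-atom unit adding across a carbon-carbon double bond to close a ring. The forecaster judged both reacting molecules to be poor in electrons. It reasoned that their frontier orbitals would pair up without special advantage, so the barrier should come out raised above that of an easier pairing. On the geometry, the forecaster mistook the carbon end of the three-atom unit for its nucleophilic end, which in a nitrile oxide like this one is the oxygen, and reasoned that the methylene carbon was the electrophilic site of the alkene. The forecaster expected the carbon-carbon contact to be the shorter of the two at the saddle point, and it expected the oxygen-carbon contact to stay the longer one. With both contacts still stretched beyond their final values and the ring only partly closed, the forecaster concluded that the transition state would be central.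

Now the names, so that we can follow the atoms: partner A is `[O-:6][N+:4]#[C:3]Cl`, which bears C3, N4 and O6, and partner B is `[CH2:7]=[C:1](F)C(=O)OC`, which bears C1 and C7. The whole change reads `Cl[C:3]#[N+:4][O-:6].COC(=O)[C:1](F)=[CH2:7]>>COC(=O)[C@:1]1(F)[C:3](Cl)=[N:4][O:6][CH2:7]1`. Two bonds form, C3-C1 and O6-C7, and the product `COC(=O)[C@@]1(F)CON=C1Cl` holds a ring of five atoms as drawn. At the saddle point the reacting atoms likewise make a ring of five atoms, with the ester carbonyl group s-cis to the reacting C1-C7 double bond.

Take the carbon-carbon contact to start with. The optimised saddle point has C3-C1 measuring 2.27 Å at the transition state, against C3-C1 measuring 1.52 Å at the product end of the path. The blind forecast of 2.20 Å for C3-C1 at the transition state is 0.07 Å shorter than the calculated value and counts as a hit. The oxygen end comes next: here the geometry shows O6-C7 measuring 2.23 Å, while the finished ring has O6-C7 measuring 1.44 Å at the product end of the path. For this contact, the blind forecast of 2.40 Å for O6-C7 at the transition state is 0.17 Å longer than the calculated value.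

How far have the bonds come by then? A word on definitions is needed here: charges are IAO charges and bond orders are Wiberg bond orders in the IAO basis, at B3LYP-D3(BJ)/def2-SVP. By that count, C3-C1 has made 25% of its change in bond order at the transition state, and O6-C7 has made 27% of its change in bond order. Across the pair, the two forming bonds have made 26% of their change in bond order on average. As to where the saddle point lies on the way, the blind forecast that the transition state would be central does not hold: the transition state is early.

That leaves your question about the height. The convention is this: the level is ωB97M-V/def2-TZVP//B3LYP-D3(BJ)/def2-SVP in the gas phase and the energies are given in electronic energy, unless something else is named; a barrier is counted from the separated molecules. The product side lies at a -55.2 kcal/mol reaction energy in electronic energy between the separate, relaxed molecules of the two sides at ωB97M-V/def2-TZVP//B3LYP-D3(BJ)/def2-SVP in the gas phase. The climb can be split into parts: the 16.1 kcal/mol of electronic energy to distort partner A, the 4.3 kcal/mol of electronic energy to distort partner B and the electronic interaction energy of -14.4 kcal/mol between them add up to the barrier of 6.0 kcal/mol in electronic energy above the separated molecules at B3LYP-D3(BJ)/def2-SVP in the gas phase. At the reference level the calculation arrives at a 10.8 kcal/mol barrier in electronic energy above the separated molecules at ωB97M-V/def2-TZVP//B3LYP-D3(BJ)/def2-SVP in the gas phase. Concerning that height, the blind forecast of 14.0 kcal/mol for the barrier in electronic energy above the separated molecules at ωB97M-V/def2-TZVP//B3LYP-D3(BJ)/def2-SVP in the gas phase lies 3.2 kcal/mol over the calculated value.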